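`c1(OCC2CCCCC2)nc(N)n[c:1](c1N=O)[NH:3][C:2]([CH3:5])=[O:4]`

A: Watch the C2-N3 bond, the link between the carbonyl carbon of the acetyl group and the amide nitrogen.

B: Here is the whole molecule: `c1(OCC2CCCCC2)nc(N)n[c:1](c1N=O)[NH:3][C:2]([CH3:5])=[O:4]`.

A: The step is a turn about the bond from carbon to nitrogen in an N-aryl amide.

B: Then take the two ends of that bond in turn. The carbon end carries O4 and the methyl carbon C5. The nitrogen end carries H3 and C1, a carbon of the pyrimidine ring.

A: On one side of C1 that ring has a ring nitrogen, and on the other side a carbon bearing a nitroso group. The next ring carbon holds an oxygen leading through a methylene carbon to a cyclohexane ring, and the carbon between the two ring nitrogens holds an amino group.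

B: The source of both geometries and energies is OrbMol v2, a neural network potential. The drawing leaves the course of the turn open, though. Which neighbour shares the side of O4 at each end?

A: The side of O4 is held by H3 in the form it leaves and by C1 in the form it reaches.

B: How far round has the carbonyl gone at the top of the climb, measured from each neighbour on the nitrogen?

A: The torsion O4-C2-N3-H3 is about 0° in the form it leaves, 97° in the transition state and about 175° in the form it reaches. At the saddle point the torsion angle O4-C2-N3-C1 comes to -80°; it is about 175° in the form it leaves and about 0° in the form it reaches.

B: Only one of the two paths over the top was computed. Does N3 pucker during the turn, or does it keep its three bonds in one plane?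

A: The sum of the three bond angles at N3 goes from 360° in the form it leaves to about 360° at the saddle point and to 360° in the form it reaches.

B: Does the turning bond itself stretch on the way up?

A: C2-N3 goes from 1.41 Å in the form it leaves to 1.45 Å at the saddle point and to 1.40 Å in the form it reaches.

B: And the other two bonds at C2, the carbonyl and the link to the methyl group?

A: C2-O4 is 1.19 Å at the saddle point, against 1.21 Å in the form it leaves and 1.20 Å in the form it reaches. At the saddle point C2-C5 comes to 1.50 Å; it is 1.50 Å in the form it leaves and 1.51 Å in the form it reaches.

B: OrbMol v2 aims to copy ωB97M-V/def2-TZVPD. What does the climb cost, then?

A: Barriers count from the starting minimum, in gas-phase electronic energy. The turn has to cross an 8.2 kcal/mol barrier. The path started from one initial conformer.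

B: What remains on the far side of the top?

A: That side carries 6.5 kcal/mol for the reverse step. Counted from the start, the final form is 1.7 kcal/mol higher.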